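Take nothing on trust, and start with what is drawn. The step as written is `CC(C)(C)OC[C:4]#[CH:8].C1CO[BH:6]O1>>CC(C)(C)OC[C:4](=[CH2:8])[B:6]1OCCO1`. On the alkyne, C8 is the terminal carbon and carries one hydrogen of its own. Its partner in the triple bond, C4, carries a methylene group, and that methylene leads through an ether oxygen to a tert-butyl group. The other reactant holds a five-membered ring of one boron, two oxygen and two carbon atoms. B6 is the boron of that ring: its two ring neighbours are oxygen atoms, and its third substituent is H6.

Now set the two sides against each other. On the right, B6 stands on C4, the carbon with the methylene group, and the former H6 stands on C8, which now ends the chain as a methylene end. So C4-B6 forms, C8-H6 forms and B6-H6 breaks: two bonds form and one breaks. C4-C8 is drawn triple on the left and double on the right. The ether oxygen and the tert-butyl group take part in none of these changes as drawn.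

As drawn, from left to right, this step is a hydroboration of an alkyne by a free monomeric borane, boron and hydrogen adding to one side over four centres.

A drawing is a claim, and distances and energies have to come from the calculation. Unless something else is named, barriers are counted from the complex of the two partners and given in electronic energy, in the gas phase, at B3LYP-D3(BJ)/def2-SVP. By bond order is meant the Wiberg bond order in the IAO basis. Along the path the bonds change in one stage.

The atoms to watch are B6, C4, C8 and H6. What separates them at a point on the climb? The point at 25% of the stretch of the path in which the bonds change has an electronic energy at B3LYP-D3(BJ)/def2-SVP in the gas phase of 26.7 kcal/mol above the complex of the two partners, with 2.13 Å for C4-B6 (bond order 0.24), 2.18 Å for C8-H6 (0.01), 1.21 Å for B6-H6 (0.89).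

The sceptic's eye stays on H6. At a point further along, has H6 left B6 for C8? The point at 53% of that stretch has an energy of 36.2 kcal/mol, with 1.74 Å for C4-B6 (bond order 0.54), 1.66 Å for C8-H6 (0.19), 1.28 Å for B6-H6 (0.64). At 53% of that stretch the path is not yet at its end: the energy there lies 83.1 kcal/mol above the minimum at the product end of the path. The calculation gives a -46.9 kcal/mol reaction energy between the minima at the two ends of the path, in electronic energy at B3LYP-D3(BJ)/def2-SVP in the gas phase.

Then how high is the climb itself? The computed answer is a 36.2 kcal/mol barrier above the complex of the two partners, in electronic energy at B3LYP-D3(BJ)/def2-SVP in the gas phase. Beside it stands a 37.4 kcal/mol barrier above the complex of the two partners, in electronic energy at ωB97M-V/def2-TZVP//B3LYP-D3(BJ)/def2-SVP in the gas phase.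

Where does the transition state lie along the stretch? 53% of the stretch of the path in which the bonds change lies before the transition state. And what do the bond changes make of it? Judged by how far the bond changes have come at the transition state, 36% on average (under 40% early, over 60% late), the transition state is early; the per cent of the stretch says where it lies on the way, which is another measure.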